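`FC(F)(F)[C:4]#[N+:8][S-:5].C/[CH:2]=[N:7]/c1ccc(Cl)cc1`

C4-C2 and S5-N7 are the bonds to be made in `FC(F)(F)[C:4]#[N+:8][S-:5].C/[CH:2]=[N:7]/c1ccc(Cl)cc1>>C[C@H:2]1[C:4](C(F)(F)F)=[N:8][S:5][N:7]1c1ccc(Cl)cc1`. The step drawn here, read from left to right, is a 1,3-dipolar cycloaddition of a nitrile sulfide to an imine. This way round is one of two ways in which these two partners could add; calculation alone does not settle which way such partners take in an experiment.

What has to give way for these two new bonds? No atom parts from a neighbour outright. C4-N8, a triple bond on the left side, drops to a double bond. C2-N7, a double bond on the left side, drops to a single bond.

What are the two molecules on the left? The nitrile sulfide `FC(F)(F)[C:4]#[N+:8][S-:5]` offers a chain of three atoms, C4, N8 and S5, with a formal positive charge on N8 and a formal negative charge on S5. The imine `C/[CH:2]=[N:7]/c1ccc(Cl)cc1` offers its two doubly bonded atoms, C2 and N7.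

What sits at the reacting atoms? C4 bears a trifluoromethyl group, and S5 bears nothing beyond N8. C2 bears a methyl group and a hydrogen, and N7 bears a para-chlorophenyl group. The methyl and the para-chlorophenyl group are drawn on opposite sides of C2-N7.

What stands on the right? The right side holds one molecule, `C[C@H:2]1[C:4](C(F)(F)F)=[N:8][S:5][N:7]1c1ccc(Cl)cc1`. That molecule contains a five-membered ring of two carbons, two nitrogens and one sulfur. N8 and S5 carry no formal charge there. C2 is drawn as a stereocentre with one defined configuration.

Both reaction energies are taken between the separate, relaxed molecules of the two sides, the reactant side's energy being taken off the product side's; in this class two molecules become one; energies, geometries and harmonic frequencies alike come from B3LYP-D3(BJ)/def2-SVP, gas phase; 298.15 K, every species an ideal gas at 1 atm. A correction of +18.2 kcal/mol leads from this step's reaction energy of -35.4 kcal/mol in electronic energy to -17.2 kcal/mol in free energy. By itself the entropy term is +15.7 kcal/mol: of two molecules' translation and rotation only one molecule's is left in the product; zero-point energy and thermal enthalpy make up the other +2.5 kcal/mol of the correction. Across all classes, over 22,021 computed steps in which two molecules become one (none larger than 28 non-hydrogen atoms), the middle one of the corrections is +18.1 kcal/mol; four in five stay between +16.1 kcal/mol and +19.7 kcal/mol; where no class is known, add 18.1 kcal/mol to the electronic reaction energy and keep a margin of 2.0 kcal/mol. That count is mostly of cycloadditions, though, and a whole class of any kind can lie outside its margin, often at about 15 kcal/mol. Within the class, over 69 counted steps, the correction has its median at +17.5 kcal/mol; +15.9 kcal/mol to +18.8 kcal/mol holds four of five; this step's own correction lies inside that range. With the class known, add 17.5 kcal/mol to a further step's electronic reaction energy to get the one in free energy, with a margin of 1.6 kcal/mol, that range's farthest reach from its median; such a margin covers the correction alone and says nothing of how accurate either reaction energy is. For this step the count of molecules alone leads to -17.3 kcal/mol, the calculation to -17.2 kcal/mol: a gap of 0.1 kcal/mol, inside the count's margin of 2.0 kcal/mol. The class's rule, worked likewise: -35.4 kcal/mol plus 17.5 kcal/mol gives -17.9 kcal/mol, 0.7 kcal/mol from the computed -17.2 kcal/mol, inside the class's margin of 1.6 kcal/mol; of the two the rule by the count of molecules lands nearer. On the same geometries the more reliable ωB97M-V/def2-TZVP gives this step an electronic reaction energy of -45.0 kcal/mol.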